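Which bonds have to be made and broken in `C[S@@:3](=[O:2])[C@:9](C)(C=O)[CH3:1]>>C[S:3][OH:2].C[C:9](C=O)=[CH2:1]`, what barrier does this step carry in two kinds of calculation, and what does its class allow for a next step?

The step drawn here, read from left to right, is a sulfoxide syn elimination.

H1-O2 has to form, while H1-C1 and C9-S3 have to break, and C1-C9 rises to a double bond. One molecule goes in, the reactant `C[S@@](=O)C(C)(C)C=O`, and two come out. The reactant is a sulfoxide. S3 carries a methyl group, O2 by a double bond, and C9, and it is drawn as a stereocentre. C9 bears no hydrogen: its four neighbours are S3, C1, a second methyl carbon and the carbon of a formyl group. C1 is itself a methyl carbon, with H1 and two further hydrogens on it. Along the drawn bonds, the path from the oxygen to the transferring hydrogen runs through five atoms: O2, S3, C9, C1 and H1. The formyl group on C9 has no bond on the list of changes, and the same goes for the methyl group on S3 and the second methyl group on C9. The sulfur-oxygen link is drawn double on the left and single on the right.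

In the product `C[S:3][OH:2]`, the new bond H1-O2 makes O2 a hydroxyl oxygen on S3, and S3 now bears its methyl group and O2 alone. In the product `[CH2:1]=[C:9](C)C=O`, the new double bond C1-C9 leaves C1 a methylene end, and C9 bears its methyl and formyl groups.

The geometries come from B3LYP-D3(BJ)/def2-SVP; the barriers, electronic energies in the gas phase, count from the reactant at its lowest located minimum. This step's barrier reads 15.5 kcal/mol at B3LYP-D3(BJ)/def2-SVP and 31.1 kcal/mol at ωB97M-V/def2-TZVP, a move by +15.6 kcal/mol. Eight of ten of the 62 steps of its class computed alike show a move between +10.2 kcal/mol and +13.9 kcal/mol, with a median of +12.1 kcal/mol: this step lies over the upper end of that span. The barrier at B3LYP-D3(BJ)/def2-SVP with the class's median added came within 1.9 kcal/mol of the barrier at ωB97M-V/def2-TZVP in eight of ten or more of these steps: allow for as much on a next step of the class. For this step the sum did not come within the allowance: 27.6 kcal/mol, 3.5 kcal/mol from its barrier at ωB97M-V/def2-TZVP; without the median added the miss is 15.6 kcal/mol; this step is itself among the 62 steps counted.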